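`Oc1ccc([C:3]2=[CH:5][CH2:1][CH2:8]2)cc1>>Oc1ccc([C:3]([CH:5]=[CH2:1])=[CH2:8])cc1`

`O=C(C(F)(F)F)[C:3]1=[CH:5][CH2:1][CH2:8]1>>O=C(C(F)(F)F)[C:3]([CH:5]=[CH2:1])=[CH2:8]`

The two reactions drawn here belong to one class: read from left to right, each is an electrocyclic ring opening of a cyclobutene.

What stays the same in both: the four-carbon ring and what happens to it. Going round the ring, C3 carries the group and is double-bonded to C5, C5 has one hydrogen and is joined to C1, C1 and C8 are methylene carbons, and C8 closes the ring back onto C3. C1-C8 breaks; it is the one bond drawn as breaking, and no new connection between atoms appears. C5-C3 drops to a single bond, C1-C5 rises to a double bond, and C3-C8 rises to a double bond. The one thing changed is the group on C3. In the 4-hydroxyphenyl member it is a benzene ring attached through one ring carbon, with a hydroxyl group on the carbon opposite. In the trifluoroacetyl member it is a carbonyl carbon attached directly to C3 and carrying a trifluoromethyl group. Note for later: C3 is no end of the breaking bond, but it is bonded to C8, which is, and it stands in two of the bonds that change order. The products are open-chain dienes, chain C8, C3, C5, C1, with a methylene at each end and the group still on C3, an inner carbon.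

A barrier means, for both members, the height above the reactant at its lowest located minimum; no structure is optimised anew in the solvent model: the geometries are the gas-phase ones; at 1.0 kcal/mol or less a gap counts as too close to call; the barriers are told in electronic energy, all of them at B3LYP-D3(BJ)/def2-SVP.

In the gas phase, the 4-hydroxyphenyl member has a barrier of 35.5 kcal/mol and the trifluoroacetyl member one of 34.1 kcal/mol: the trifluoroacetyl member has the lower one, by 1.4 kcal/mol.

For the 4-hydroxyphenyl member the barrier in a conductor-like polarizable continuum model of acetonitrile is 35.5 kcal/mol, for the trifluoroacetyl member it is 33.6 kcal/mol; between the two lies a gap of 1.9 kcal/mol, the trifluoroacetyl member being the lower.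

With the change of medium the 4-hydroxyphenyl member's barrier moves by 0.0 kcal/mol and the trifluoroacetyl member's by -0.5 kcal/mol; the trifluoroacetyl member's barrier less the 4-hydroxyphenyl member's makes a gap of -1.4 kcal/mol before the change and of -1.9 kcal/mol after, a move of 0.5 kcal/mol.

Across 177 counted pairs of 120 reactions in this class, 0.2 kcal/mol is the median size of a barrier's move and 0.2 kcal/mol that of a gap's; eight of ten gaps move by 0.4 kcal/mol or less; among the 110 pairs with a called gap in the gas phase the order is the same in the conductor-like model of acetonitrile for 108, the other way round for none and too close to call for 2; the count holds this pair too.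

Where a further pair of the class comes in, what the gap is in the gas phase serves as the estimate in the conductor-like model of acetonitrile, and 0.4 kcal/mol is what eight of ten keep within; a barrier by itself moves by 0.2 kcal/mol in the median, no further than a gap (0.2 kcal/mol); these numbers are on the change of medium alone, not on how true the continuum model is.

This pair's own move of the gap, 0.5 kcal/mol, lies beyond the 0.4 kcal/mol of eight in ten; and the order stands: the lower barrier is the trifluoroacetyl member's in the gas phase and in the conductor-like model of acetonitrile.

How often such an estimate holds was counted on some computed cases of the class; for further cases it may hold less often.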